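Student: How much does the barrier for losing carbon monoxide from this chlorinated ring ketone depend on the level of theory?

Tutor: Start with the drawing, before any energy. The reactant, `[O:3]=[C:1]1[CH2:6][CH:9]=[C:5](Cl)[CH2:7]1`, is a five-membered ring ketone. The carbonyl carbon C1 carries O3 and has a methylene group on each side, C6 and C7. Next to C7 stands C5, which bears the chlorine and is double-bonded to C9, and C9 closes the ring back to C6. The chlorine sits on the ring double bond, one bond away from C7.

Now look at what has to change. The products are `[C-:1]#[O+:3]` and the diene `[CH2:6]=[CH:9][C:5](=[CH2:7])Cl`. To reach them, the C6-C1 and C7-C1 bonds break, and C1 leaves with O3. C1-O3 goes from the double bond drawn in the ketone to the triple bond drawn in the product. In the same step C6-C9 rises to a double bond, C5-C7 rises to a double bond, and C9-C5 drops to a single bond. The chlorine stays on C5.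

Now to your question. A barrier is always a barrier at some level. Here the saddle point and the minima on both sides were optimised at B3LYP-D3(BJ)/def2-SVP, and each other level is a single point on those geometries. For what comes next, the level is B3LYP-D3(BJ)/def2-SVP in the gas phase and the energies are given in electronic energy, unless something else is named; a barrier is counted from the reactant at its lowest located minimum. Two things are open: what does going to each other level do to the barrier, and how high is the barrier at each one?

Take the shifts first, one single point after another. In the calculation, set against B3LYP-D3(BJ)/def2-SVP, B3LYP/6-31G(d)//B3LYP-D3(BJ)/def2-SVP moves the barrier, counted from the reactant at its lowest located minimum, by 0.8 kcal/mol, which counts as about the same, both in electronic energy in the gas phase. Two single points remain. For the next one, set against B3LYP-D3(BJ)/def2-SVP, ωB97X-D/6-311+G(d,p)//B3LYP-D3(BJ)/def2-SVP raises the barrier, counted from the reactant at its lowest located minimum, by 4.9 kcal/mol, both in electronic energy in the gas phase. For the remaining one, set against B3LYP-D3(BJ)/def2-SVP, ωB97X-D/def2-TZVP//B3LYP-D3(BJ)/def2-SVP raises the barrier, counted from the reactant at its lowest located minimum, by 4.6 kcal/mol, both in electronic energy in the gas phase.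

Now the barriers themselves, in the same order. The reference value for this saddle point is a barrier of 53.4 kcal/mol in electronic energy above the reactant at its lowest located minimum at B3LYP-D3(BJ)/def2-SVP in the gas phase. The first single point yields a barrier of 52.6 kcal/mol in electronic energy above the reactant at its lowest located minimum at B3LYP/6-31G(d)//B3LYP-D3(BJ)/def2-SVP in the gas phase. Next comes a barrier of 58.4 kcal/mol in electronic energy above the reactant at its lowest located minimum at ωB97X-D/6-311+G(d,p)//B3LYP-D3(BJ)/def2-SVP in the gas phase. The remaining single point yields a barrier of 58.1 kcal/mol in electronic energy above the reactant at its lowest located minimum at ωB97X-D/def2-TZVP//B3LYP-D3(BJ)/def2-SVP in the gas phase.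

And what about the energy of the whole change, from the ketone to its two products? Again in the same order, the calculation starts from a 28.3 kcal/mol reaction energy in electronic energy between the separate, relaxed molecules of the two sides at B3LYP-D3(BJ)/def2-SVP in the gas phase. The first single point yields a 25.8 kcal/mol reaction energy in electronic energy between the separate, relaxed molecules of the two sides at B3LYP/6-31G(d)//B3LYP-D3(BJ)/def2-SVP in the gas phase. Next comes a 28.1 kcal/mol reaction energy in electronic energy between the separate, relaxed molecules of the two sides at ωB97X-D/6-311+G(d,p)//B3LYP-D3(BJ)/def2-SVP in the gas phase. The remaining single point yields a 27.2 kcal/mol reaction energy in electronic energy between the separate, relaxed molecules of the two sides at ωB97X-D/def2-TZVP//B3LYP-D3(BJ)/def2-SVP in the gas phase.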